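Which groups sit on the reacting atoms of `Cc1cc[n:9]([CH3:2])[n:1]1>>Cc1cc[n:9][n:1]1[CH3:2]`, and which sit next to them? N9 bears the methyl group whose carbon is C2. N1 bears no group at all. Its neighbours in the ring are N9 and a ring carbon that carries a second methyl group. The other ring neighbour of N9 is a ring carbon bearing one hydrogen.

The steps of its class are taken from two public data sets and computed anew: those in which the same pattern of bonds between the same elements forms, breaks and changes in order.

What kind of molecule is the reactant? It is a neutral pyrazole with two methyl groups: a ring of five atoms, two nitrogens side by side and three carbons. One nitrogen bears a methyl group, and the ring carbon next to the other nitrogen bears the second. Two ring carbons, each with one hydrogen, stand between that carbon and the methylated nitrogen.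

Which bonds change? One bond breaks and one forms: C2-N9 breaks, and C2-N1 forms. N1 and N9 are bonded to each other in the ring on both sides of the arrow, so the methyl group passes from one ring nitrogen to the atom directly bonded to it. One molecule goes in and one comes out, and the two are isomers. The five ring atoms keep their order, and the methyl group on the ring carbon stays where it is.

What is new in the product? N1 now has three bonded neighbours: N9, the methyl-bearing ring carbon and C2. N9 bears no group. The two methyl groups now sit on adjacent ring atoms.

Electronic energies in the gas phase, barriers from the minimum at the reactant end of the path; both levels on geometries from B3LYP-D3(BJ)/def2-SVP. -0.3 kcal/mol: by so much this step's barrier moves from B3LYP/def2-SVP, 72.1 kcal/mol, to B3LYP-D3(BJ)/def2-SVP, 71.8 kcal/mol. The class's own record, 59 steps computed alike: a median move of +0.3 kcal/mol, eight of ten from -0.6 kcal/mol to +0.7 kcal/mol: this step lies inside that span. A small median move, +0.3 kcal/mol: what counts on a next step of this class computed alike is the allowance, 0.9 kcal/mol around the barrier at B3LYP/def2-SVP with the median added: it held in eight of ten or more of these steps. For this step too the sum came within the allowance: 72.4 kcal/mol, 0.6 kcal/mol from its barrier at B3LYP-D3(BJ)/def2-SVP; with nothing added the two barriers lie 0.3 kcal/mol apart; this step is itself among the 59 steps counted.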